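`COC/[CH:8]=[O+:9]/[BH3-:1]`

Take the bonds H1-C8 and B1-H1 in `COC/[CH:8]=[O+:9]/[BH3-:1]>>COC[CH2:8][O:9][BH2:1]`: which must you make, and which must you break? The step drawn here, read from left to right, is a hydride shift from boron to carbon in the Lewis adduct of a borane and a carbonyl compound. You make H1-C8 and you break B1-H1, and H1 passes from B1 to C8. What is the reactant? It is an aldehyde whose carbonyl oxygen, O9, is bonded to the boron atom B1 of a borane unit. B1 carries three hydrogens, H1 among them, and a formal negative charge; O9 carries a formal positive charge. C8 bears one hydrogen and a methoxymethyl group. What does the product look like? C8-O9 drops to a single bond, and C8 now bears two hydrogens, the former H1 one of them, beside the methoxymethyl group. B1 has two hydrogens, O9 links C8 to B1, and neither O9 nor B1 carries a formal charge. The level is B3LYP-D3(BJ)/def2-SVP throughout, and the kind of energy is electronic; every barrier is taken from the reactant at its lowest located minimum; the geometries are those optimised in the gas phase, and a solvent model enters by single-point energies on them. This step's barrier stands at 14.4 kcal/mol in the gas phase and at 17.4 kcal/mol in a conductor-like polarizable continuum model of acetonitrile; the shift with the change of medium is +3.0 kcal/mol. Taking the 257 counted steps of the class together, a median shift of +2.8 kcal/mol is found, and a span of +2.0 kcal/mol to +3.4 kcal/mol for eight of ten; this step is one of the counted; it lies within that span. When a further step of the class is taken up, its barrier in the gas phase plus 2.8 kcal/mol stands for the one in the conductor-like model of acetonitrile; the margin that goes with the estimate is 0.8 kcal/mol, the span's greatest distance from the median; no error of a continuum model is in that margin, only the spread of the shift. With this step's own numbers the rule reads 14.4 kcal/mol plus 2.8 kcal/mol, or 17.2 kcal/mol; in the conductor-like model of acetonitrile the calculation finds 17.4 kcal/mol; the two lie 0.2 kcal/mol apart, inside the margin; the barrier in the gas phase, left as it is, lies 3.0 kcal/mol from the value computed in the conductor-like model of acetonitrile.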